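`Clc1ccc([C:5]#[N+:6][S-:1])cc1.CC(=O)[C:2]#[CH:4]`

A para-chlorophenyl group sits on C5 of one reactant, `Clc1ccc([C:5]#[N+:6][S-:1])cc1`. C5 carries no other substituent and is joined by a triple bond to N6. N6 bears a formal positive charge and is bonded to the terminal sulfur S1, which bears a formal negative charge. The reacting chain of this molecule therefore runs C5, N6, S1, with the aryl group at its carbon end and nothing further at its sulfur end. The other reactant, `CC(=O)[C:2]#[CH:4]`, is a small methyl ketone. Its acetyl group sits on C2, which is joined by a triple bond to C4, and C4 carries a single hydrogen. The carbonyl carbon of the acetyl group is thus attached directly to one of the reacting atoms, whereas C4 bears hydrogen alone.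

In the reaction, `Clc1ccc([C:5]#[N+:6][S-:1])cc1.CC(=O)[C:2]#[CH:4]>>CC(=O)[c:2]1[s:1][n:6][c:5](-c2ccc(Cl)cc2)[cH:4]1`, the two molecules join at both ends of these units. C5-C4 forms between the aryl-bearing carbon and the hydrogen-bearing carbon, and S1-C2 forms between the sulfur and the acetyl-bearing carbon. No bond breaks as drawn: the triple bonds C5-N6 and C4-C2 each give up bond order and end as bonds of a ring.

The product, `CC(=O)[c:2]1[cH:4][c:5](-c2ccc(Cl)cc2)[n:6][s:1]1`, is an isothiazole, a five-membered ring of three carbons, one nitrogen and one sulfur. Going round it, S1 is bonded to N6, N6 to C5, C5 to C4, C4 to C2, and C2 to S1. The acetyl group stays on C2, now next to S1. The para-chlorophenyl group stays on C5, now next to N6. C4 keeps its hydrogen and lies between the two substituted ring carbons.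

41 reactions that we have computed ourselves make up a card of this reaction's class: each, as drawn, a 1,3-dipolar cycloaddition of a nitrile sulfide to an alkyne, each with a path that joins its two ends; all of them are computed here along the path that bonds the substituted carbon of the alkyne to the sulfur end of the dipole, and pair a nitrile sulfide with a terminal alkyne. A barrier counts from the separated molecules; all energies are electronic, at ωB97M-V/def2-TZVP//B3LYP-D3(BJ)/def2-SVP in the gas phase. The card's barriers have a median of 8.4 kcal/mol; eight of ten lie between 5.6 kcal/mol and 11.5 kcal/mol. How far such an estimate carries, the members show: left out in turn and given the median of the others, they are missed by 1.9 kcal/mol on the mean; for 44% of them the estimate lies within two kcal/mol. The card's estimate for this reaction, made without it, comes to 8.5 kcal/mol. Its calculated barrier is 7.7 kcal/mol. That lies inside the span of the card's middle eight tenths. At 0.8 kcal/mol too high, the estimate's miss is smaller than the card's mean error of 1.9 kcal/mol. At the saddle point, C5-C4 measures 2.16 Å to 2.36 Å in eight of ten of the card's reactions, 2.24 Å by the card's estimate and 2.24 Å in the calculation; S1-C2 measures 2.71 Å to 3.32 Å in eight of ten of the card's reactions, 2.84 Å by the card's estimate and 2.86 Å in the calculation. By how far its bonds have changed, this is an early transition state.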